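Which bonds form and which break in this step, `[CuH:4]<-1<-2(<-[CH2:1]=[CH:3]1[C@@]1([C@@]3(OC([C@H](C)CC)=CC3=O)C(=O)OC1)C)<-[P](CC[P]2(C(C)C)C(C)C)(C(C)C)C(C)C>>[Cu:4]<-1([CH2:1][CH2:3][C@@]2([C@@]3(OC([C@@H](CC)C)=CC3=O)C(=O)OC2)C)<-[P](CC[P]1(C(C)C)C(C)C)(C(C)C)C(C)C`? In the drawing C3-H4 forms while Cu4-H4 and Cu4-C3 break. What sits on the metal? In the starting complex Cu4 holds bis(diisopropylphosphino)ethane, with both phosphorus atoms bound to it as a chelate. Cu4 also carries H4 and holds the alkene C1-C3 side-on. C1 is the end carbon, and C3, the inner one, bears a spiro ring system with a lactone, a ketone and a sec-butyl group. What kind of step is this, then? The step is the shift of a hydride from copper to the inner carbon of a bound alkene. Which way does the addition run? The drawing fixed the direction of addition, the calculation did not find it, and the direction that puts Cu4 on C3 is not part of this account. OrbMol v2 (a neural network potential) yielded both geometries and energies; the potential was trained to reproduce ωB97M-V/def2-TZVPD, and geometries and energies carry a correction from a small network, which learned at that level from related steps but from none that leave copper on the end carbon. What spin state do you assign? All three points were computed as singlets. Could another group of the molecule take the hydride? Whether the hydride would take another group of the molecule first was not examined.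

Now walk through the shape. What happens to the copper-hydrogen bond? Cu4-H4 is 1.58 Å in the first minimum and 1.63 Å in the transition structure. And the bond from Cu4 to the inner carbon? In the first minimum Cu4-C3 is 2.16 Å, at the transition state 2.12 Å. How far has the new bond formed? C3-H4 is 1.65 Å in the transition state. What about the alkene itself? C3-C1 moves from 1.36 Å in the first minimum to 1.42 Å at the transition state. In the second minimum, the drawing puts Cu4 on C1 and the former H4 on C3. No bond lengths are quoted for the end, as too few were checked.

Finally, the energies. The zero is the starting minimum, in gas-phase electronic energy. You climb an 8.3 kcal/mol barrier to reach the transition state. The path started from one starting conformer. Where does the step finish? The step ends 19.4 kcal/mol below its start. From the second minimum you read 27.7 kcal/mol for the reverse step. Zero-point energy is left out of the electronic energies, while a hydrogen moves in this step. Just this one step of the cycle was calculated.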